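`C[C:2](=O)[OH:9].C/[CH:8]=[CH:4]\N`

On the acid, the carbonyl carbon C2 bears a methyl group, a doubly bonded oxygen and the hydroxyl oxygen O9; on the enamine partner, the alkene carbon C4 bears an amino group and one hydrogen, and its neighbour C8 bears a methyl group and one hydrogen, with the methyl and amino groups drawn cis across the double bond: `C[C:2](=O)[OH:9].C/[CH:8]=[CH:4]\N>>C[C:2](=O)[C@H:4](N)[C@H:8](C)[OH:9]`. What changes in this step is this: a carbon-carbon bond forms, a carbon-oxygen bond forms, a carbon-oxygen bond breaks and a carbon-carbon double bond becomes a single bond; the class of this step holds steps that start from two molecules, taken from a public data set and computed anew, that share one pattern of such changes with it. In the steps of one class the same bonds change and the same ones share an atom; the members have at most 10 non-hydrogen atoms. Two molecules enter and one leaves. C2-C4 forms, joining the acid's carbonyl carbon to the carbon with the amino group. O9-C8 forms, placing the hydroxyl oxygen on the carbon with the methyl group. C2-O9 breaks, and the acid gives up its hydroxyl group whole, hydrogen included. C4-C8 drops to a single bond. At the saddle point the reacting atoms C2, C4, C8 and O9 form a ring of four atoms. The product is an open chain with a ketone at C2. C4 now bears the acetyl group, the amino group and a hydrogen; C8 bears the hydroxyl group, the methyl group and a hydrogen, and both are drawn as stereocentres. Electronic energies in the gas phase, barriers from the separated molecules; both levels on geometries from B3LYP-D3(BJ)/def2-SVP. From M06-2X/def2-TZVP to ωB97M-V/def2-TZVP this step's barrier goes from 58.3 kcal/mol to 55.5 kcal/mol: by -2.8 kcal/mol. That move has a median of -2.8 kcal/mol in its class (179 steps computed alike) and runs from -4.1 kcal/mol to -1.7 kcal/mol in eight of ten: this step lies inside that span. The rule to carry over to a next step of this class computed alike: barrier at M06-2X/def2-TZVP plus the class's median gives the barrier at ωB97M-V/def2-TZVP, within 1.3 kcal/mol for eight of ten or more of the steps counted. If nothing is added, this step's barrier at M06-2X/def2-TZVP is 2.8 kcal/mol off the one at ωB97M-V/def2-TZVP; adding the median gives 55.5 kcal/mol and leaves 0.0 kcal/mol: within the allowance. This step belongs to the 179 steps counted.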